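`COC(=O)[C:2]1=[C:1](c2ccccc2Cl)[C@@H:7]2O[C@H:9]1[CH:3]=[CH:8]2`

Notes to self on this one. C2 carries the ester group and C1 carries the chlorophenyl ring, and those two atoms share the ring double bond. C7 and C9 are the bridgeheads: each bears one hydrogen, and the oxygen bridge joins them. C7 is bonded to C1 and C8, while C9 is bonded to C2 and C3. The bond C8-C3 is drawn double.

As drawn: `COC(=O)[C:2]1=[C:1](c2ccccc2Cl)[C@@H:7]2O[C@H:9]1[CH:3]=[CH:8]2>>COC(=O)[C:2]#[C:1]c1ccccc1Cl.o1[cH:7][cH:8][cH:3][cH:9]1`

As drawn, from left to right, this step is a retro-Diels-Alder loss of an alkyne from a 7-oxanorbornadiene to a furan.

Reading the two sides against each other, C7-C1 and C9-C2 break. C2-C1 goes from a double bond to the triple bond of the alkyne. C8-C3 drops to a single bond, and C7-C8 and C3-C9 each rise to a double bond in the furan ring.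

What would the structures lead one to guess about the energy? The forecaster reasoned that the product side would gain from the furan ring and from opening the bicycle. It reasoned that trading two single bonds for two extra pi bonds would cost more than that. The forecaster expected conjugation of the alkyne with the ester and the aryl ring to recover only part of the cost. It concluded that the step would be uphill on balance. The forecaster reasoned that the ester group on C2 and the weak aromatic character of furan would ease the step. It thought that stretching two carbon-carbon bonds would still cost energy before the furan's gain could be felt.

Now the climb itself. What follows is electronic energy at ωB97M-V/def2-TZVP on geometries from B3LYP-D3(BJ)/def2-SVP in the gas phase wherever nothing else is named, with each barrier counted from the reactant at its lowest located minimum. The calculation gives a barrier of 40.2 kcal/mol in electronic energy above the reactant at its lowest located minimum at ωB97M-V/def2-TZVP//B3LYP-D3(BJ)/def2-SVP in the gas phase. The blind forecast of 30.0 kcal/mol for the barrier in electronic energy above the reactant at its lowest located minimum at ωB97M-V/def2-TZVP//B3LYP-D3(BJ)/def2-SVP in the gas phase lies 10.2 kcal/mol under the calculated value.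

Next, the kind of energy. Zero-point energy brings in a barrier of 37.6 kcal/mol in electronic energy with zero-point energy above the reactant at its lowest located minimum at ωB97M-V/def2-TZVP//B3LYP-D3(BJ)/def2-SVP in the gas phase. Enthalpy comes out as a barrier of 38.3 kcal/mol in enthalpy above the reactant at its lowest located minimum at ωB97M-V/def2-TZVP//B3LYP-D3(BJ)/def2-SVP in the gas phase. The harmonic treatment then yields a barrier of 36.1 kcal/mol in free energy (harmonic, 1 atm) above the reactant at its lowest located minimum at ωB97M-V/def2-TZVP//B3LYP-D3(BJ)/def2-SVP in the gas phase.

The low-mode treatment after Grimme places each vibration's entropy between that of a harmonic oscillator and that of a free rotor, closer to the rotor the softer the vibration, and it leaves zero-point energy and enthalpy harmonic. With it, the saddle point stands at a barrier of 36.7 kcal/mol in free energy (low modes after Grimme, 1 atm) above the reactant at its lowest located minimum at ωB97M-V/def2-TZVP//B3LYP-D3(BJ)/def2-SVP in the gas phase. Changing the standard state brings a barrier of 36.1 kcal/mol in free energy (harmonic, 1 M) above the reactant at its lowest located minimum at ωB97M-V/def2-TZVP//B3LYP-D3(BJ)/def2-SVP in the gas phase and a barrier of 36.7 kcal/mol in free energy (low modes after Grimme, 1 M) above the reactant at its lowest located minimum at ωB97M-V/def2-TZVP//B3LYP-D3(BJ)/def2-SVP in the gas phase.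

Then the same geometries under other functionals and basis sets: the barrier in electronic energy above the reactant at its lowest located minimum in the gas phase, always with the saddle point and the minima on both sides as optimised at B3LYP-D3(BJ)/def2-SVP, comes to 32.9 kcal/mol at B3LYP-D3(BJ)/def2-SVP, 32.2 kcal/mol at B3LYP/6-31G(d), 39.7 kcal/mol at ωB97X-D/6-311+G(d,p), 40.8 kcal/mol at ωB97X-D/def2-SVP and 40.2 kcal/mol at ωB97M-V/def2-TZVP. One at a time, set against B3LYP-D3(BJ)/def2-SVP, B3LYP/6-31G(d)//B3LYP-D3(BJ)/def2-SVP moves the barrier, counted from the reactant at its lowest located minimum, by 0.7 kcal/mol, which counts as about the same, both in electronic energy in the gas phase. Next, set against B3LYP-D3(BJ)/def2-SVP, ωB97X-D/6-311+G(d,p)//B3LYP-D3(BJ)/def2-SVP raises the barrier, counted from the reactant at its lowest located minimum, by 6.8 kcal/mol, both in electronic energy in the gas phase. The remaining comparison: set against B3LYP-D3(BJ)/def2-SVP, ωB97X-D/def2-SVP//B3LYP-D3(BJ)/def2-SVP raises the barrier, counted from the reactant at its lowest located minimum, by 7.9 kcal/mol, both in electronic energy in the gas phase.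

Continuum solvent comes last. Going from the gas phase to a conductor-like polarizable continuum model of toluene at B3LYP-D3(BJ)/def2-SVP, in electronic energy, moves the barrier, counted from the reactant at its lowest located minimum, by 0.3 kcal/mol, which counts as about the same. Going from the gas phase to the SMD (solvation model based on density) continuum model of toluene at B3LYP-D3(BJ)/def2-SVP, in electronic energy, moves the barrier, counted from the reactant at its lowest located minimum, by 0.3 kcal/mol, which counts as about the same. Going from the gas phase to a conductor-like polarizable continuum model of acetonitrile at B3LYP-D3(BJ)/def2-SVP, in electronic energy, moves the barrier, counted from the reactant at its lowest located minimum, by 0.5 kcal/mol, which counts as about the same. Going from the gas phase to the SMD (solvation model based on density) continuum model of acetonitrile at B3LYP-D3(BJ)/def2-SVP, in electronic energy, moves the barrier, counted from the reactant at its lowest located minimum, by 0.5 kcal/mol, which counts as about the same.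

Where does the step lead? The path ends with a reaction energy in electronic energy between the minima at the two ends of the path at B3LYP-D3(BJ)/def2-SVP in the gas phase that comes to 9.8 kcal/mol. It also ends with a reaction energy in electronic energy between the minima at the two ends of the path at ωB97M-V/def2-TZVP//B3LYP-D3(BJ)/def2-SVP in the gas phase that comes to 14.0 kcal/mol. Full separation brings a reaction energy in electronic energy between the separate, relaxed molecules of the two sides at ωB97M-V/def2-TZVP//B3LYP-D3(BJ)/def2-SVP in the gas phase that comes to 19.3 kcal/mol. The blind forecast of 8.0 kcal/mol for the reaction energy in electronic energy between the separate, relaxed molecules of the two sides at ωB97M-V/def2-TZVP//B3LYP-D3(BJ)/def2-SVP in the gas phase lies 11.3 kcal/mol under the calculated value.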